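`O=[c:6]1[o:2][c:8](-c2ccccc2)[n:5][n:1]1-c1ccc(Br)cc1`

A: The ring as drawn has five members. On it, C8 carries a phenyl group and N1 carries a bromophenyl group, while C6 bears the exocyclic carbonyl oxygen.

B: And what links those three atoms?

A: O2 joins C6 to C8, N5 joins C8 to N1, and N1 is bonded directly to C6. The step as drawn is `O=[c:6]1[o:2][c:8](-c2ccccc2)[n:5][n:1]1-c1ccc(Br)cc1>>O=[C:6]=[O:2].Brc1ccc([N-:1][N+:5]#[C:8]c2ccccc2)cc1`.

B: Which ring bonds go?

A: C8-O2 breaks and N1-C6 breaks in the same step.

A: As drawn, from left to right, this step is a loss of carbon dioxide from a 1,3,4-oxadiazol-2(3H)-one to a nitrile imine.

B: What would one expect from the structures alone?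

A: The forecaster reasoned that breaking the delocalized ring would cost real bond energy. It reasoned that the nitrile imine would be a high-energy dipole. The forecaster assumed that electronic energy would ignore the entropy gain of releasing a gas, so the reaction energy should be positive. It reasoned that two sigma bonds would rupture in one step with only partial compensation from the new pi bonds. The forecaster expected a late transition state sitting above the endothermicity.

B: How high is the saddle point, then?

A: To fix terms, unless something else is named, an energy here is an electronic energy at ωB97M-V/def2-TZVP on geometries from B3LYP-D3(BJ)/def2-SVP in the gas phase, and a barrier is counted from the reactant at its lowest located minimum. The calculation gives a barrier in electronic energy above the reactant at its lowest located minimum at ωB97M-V/def2-TZVP//B3LYP-D3(BJ)/def2-SVP in the gas phase that comes to 60.0 kcal/mol. On the height of the saddle point, the blind forecast of 40.0 kcal/mol for the barrier in electronic energy above the reactant at its lowest located minimum at ωB97M-V/def2-TZVP//B3LYP-D3(BJ)/def2-SVP in the gas phase came out 20.0 kcal/mol too low.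

B: That is the bare electronic energy. What comes with zero-point energy?

A: That kind of energy brings a barrier in electronic energy with zero-point energy above the reactant at its lowest located minimum at ωB97M-V/def2-TZVP//B3LYP-D3(BJ)/def2-SVP in the gas phase that comes to 56.7 kcal/mol.

B: Enthalpy?

A: Next comes a barrier in enthalpy above the reactant at its lowest located minimum at ωB97M-V/def2-TZVP//B3LYP-D3(BJ)/def2-SVP in the gas phase that comes to 57.5 kcal/mol.

B: And free energy?

A: The harmonic treatment yields a barrier in free energy (harmonic, 1 atm) above the reactant at its lowest located minimum at ωB97M-V/def2-TZVP//B3LYP-D3(BJ)/def2-SVP in the gas phase that comes to 54.7 kcal/mol. Treating the low modes after Grimme yields a barrier in free energy (low modes after Grimme, 1 atm) above the reactant at its lowest located minimum at ωB97M-V/def2-TZVP//B3LYP-D3(BJ)/def2-SVP in the gas phase that comes to 55.5 kcal/mol.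

B: What about the standard state?

A: The standard state of a free energy for a dissolved species is the reference concentration at which that species is counted. On that footing the harmonic treatment yields a barrier in free energy (harmonic, 1 M) above the reactant at its lowest located minimum at ωB97M-V/def2-TZVP//B3LYP-D3(BJ)/def2-SVP in the gas phase that comes to 54.7 kcal/mol. The Grimme treatment yields a barrier in free energy (low modes after Grimme, 1 M) above the reactant at its lowest located minimum at ωB97M-V/def2-TZVP//B3LYP-D3(BJ)/def2-SVP in the gas phase that comes to 55.5 kcal/mol.

B: Now keep the geometries and change the method.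

A: The barrier in electronic energy above the reactant at its lowest located minimum in the gas phase, always with the saddle point and the minima on both sides as optimised at B3LYP-D3(BJ)/def2-SVP, comes to 53.3 kcal/mol at B3LYP-D3(BJ)/def2-SVP, 53.8 kcal/mol at B3LYP/6-31G(d), 59.8 kcal/mol at PBE0-D3(BJ)/def2-SVP, 61.3 kcal/mol at ωB97X-D/def2-SVP and 60.0 kcal/mol at ωB97M-V/def2-TZVP.

B: And as shifts from the level of the geometries?

A: Going from B3LYP-D3(BJ)/def2-SVP to PBE0-D3(BJ)/def2-SVP//B3LYP-D3(BJ)/def2-SVP, in electronic energy in the gas phase, raises the barrier, counted from the reactant at its lowest located minimum, by 6.5 kcal/mol. Likewise, going from B3LYP-D3(BJ)/def2-SVP to ωB97X-D/def2-SVP//B3LYP-D3(BJ)/def2-SVP, in electronic energy in the gas phase, raises the barrier, counted from the reactant at its lowest located minimum, by 8.0 kcal/mol. Going from B3LYP-D3(BJ)/def2-SVP to B3LYP/6-31G(d)//B3LYP-D3(BJ)/def2-SVP, in electronic energy in the gas phase, moves the barrier, counted from the reactant at its lowest located minimum, by 0.5 kcal/mol, which counts as about the same.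

B: Can a continuum solvent be added?

A: Going from the gas phase to a conductor-like polarizable continuum model of acetonitrile at B3LYP-D3(BJ)/def2-SVP, in electronic energy, lowers the barrier, counted from the reactant at its lowest located minimum, by 2.8 kcal/mol. Similarly, going from the gas phase to the SMD (solvation model based on density) continuum model of acetonitrile at B3LYP-D3(BJ)/def2-SVP, in electronic energy, lowers the barrier, counted from the reactant at its lowest located minimum, by 2.4 kcal/mol. Going from the gas phase to a conductor-like polarizable continuum model of toluene at B3LYP-D3(BJ)/def2-SVP, in electronic energy, lowers the barrier, counted from the reactant at its lowest located minimum, by 1.4 kcal/mol. Likewise, going from the gas phase to the SMD (solvation model based on density) continuum model of toluene at B3LYP-D3(BJ)/def2-SVP, in electronic energy, lowers the barrier, counted from the reactant at its lowest located minimum, by 1.1 kcal/mol.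

B: Where does the step lead?

A: The path ends at a reaction energy of 43.1 kcal/mol in electronic energy between the minima at the two ends of the path at ωB97M-V/def2-TZVP//B3LYP-D3(BJ)/def2-SVP in the gas phase. The geometry's own level has a reaction energy of 36.3 kcal/mol in electronic energy between the minima at the two ends of the path at B3LYP-D3(BJ)/def2-SVP in the gas phase. The calculation also has a reaction energy of 48.2 kcal/mol in electronic energy between the separate, relaxed molecules of the two sides at ωB97M-V/def2-TZVP//B3LYP-D3(BJ)/def2-SVP in the gas phase. The blind forecast of 25.0 kcal/mol for the reaction energy in electronic energy between the separate, relaxed molecules of the two sides at ωB97M-V/def2-TZVP//B3LYP-D3(BJ)/def2-SVP in the gas phase came out 23.2 kcal/mol too low.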